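The bonds to be made and broken are named in the labelled reaction `C1([C@@]2(CC(=O)N1C)[C@@]1(N(C)C[C@@H]2c2cccc[c:4]2[O-:5])C(=O)Nc2c1cccc2)=O.[CH3:6][Br:8]>>N1([C@]2(c3ccccc3NC2=O)[C@@]2([C@H](C1)c1cccc[c:4]1[O:5][CH3:6])C(N(C)C(=O)C2)=O)C.[Br-:8]`: O5-C6 forms and C6-Br8 breaks. In the substrate, O5 is bonded to the ring carbon C4 and carries the formal negative charge. In the bromomethane, C6 is the methyl carbon bonded to Br8. On the product side, O5 is bonded to both C4 and C6, and Br8 stands alone as bromide, now bearing the formal negative charge. The remainder of the substrate is drawn unchanged on both sides. The drawing shows a substitution of halide by an aryloxide. How high is the barrier of this step? Which kind of energy is meant when that height is quoted, and from which zero does the count begin?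

Throughout, the measure is gas-phase electronic energy, from the separate molecules, unless noted. A neural network potential named OrbMol v2 gave both geometries and energies. The saddle point of this step gives a barrier that comes to 3.3 kcal/mol in electronic energy above the isolated molecules. What happens to that number when the kind of energy changes? In the treatment of low modes after Grimme, the entropy of each vibration lies between that of a harmonic oscillator and that of a free rotor, and the softer the vibration, the closer it comes to the rotor, while zero-point energy and enthalpy stay harmonic. In free energy (low modes after Grimme, 1 atm and 298 K), the barrier counted from the isolated molecules lies 12.1 kcal/mol higher than in electronic energy. This step carries a barrier that comes to 15.4 kcal/mol in free energy above the separate molecules. The path was followed from a single starting conformer.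

Two reacting molecules raise a further question about the zero: does the count begin with the partners apart, or with the two partners held together as one minimum? In electronic energy, the saddle point shows a barrier that comes to 13.8 kcal/mol in electronic energy above the complex of both partners. The electronic barrier is 10.5 kcal/mol higher from the complex of the two partners than from the separated molecules. In free energy, the same saddle point shows a barrier that comes to 14.9 kcal/mol in free energy above the two partners' complex. The potential was built to copy ωB97M-V/def2-TZVPD.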